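We have two bonds to make in `O=C[C:1]([CH:3]=[CH2:8])=[CH2:7].Fc1ccc(C[CH:6]=[O:9])cc1>>O=C[C:1]1=[CH:3][CH2:8][O:9][C@H:6](Cc2ccc(F)cc2)[CH2:7]1`: C7-C6 and C8-O9. No bond breaks outright. Of the bonds already drawn, C6-O9 drops to a single bond, C7-C1 drops to a single bond and C3-C8 drops to a single bond, while C1-C3 rises to a double bond. Let us read the atoms off the board: C6 is the carbonyl carbon of `[O:9]=[CH:6]Cc1ccc(F)cc1` and O9 is its oxygen, while C7 and C8 are the two methylene ends of `[CH2:8]=[CH:3][C:1](=[CH2:7])C=O`. The product `O=C[C:1]1=[CH:3][CH2:8][O:9][C@H:6](Cc2ccc(F)cc2)[CH2:7]1` carries a six-membered ring through C1, C3, C8, O9, C6 and C7. As drawn, from left to right, this step is a hetero-Diels-Alder reaction of a diene with a heterodienophile.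

We locate the saddle point and the minima on both sides at B3LYP-D3(BJ)/def2-SVP in gas phase. At the saddle point the reacting atoms form a ring of six atoms, and the shape is endo. Every other level on our board is a single point on those structures. How high is the barrier, how far does that number differ from level to level, and what becomes of the reaction energy? Energies are given in electronic energy at B3LYP-D3(BJ)/def2-SVP in the gas phase and a barrier is counted from the separated molecules, unless something else is named.

Our starting number is a barrier that comes to 15.0 kcal/mol in electronic energy above the separated molecules at B3LYP-D3(BJ)/def2-SVP in the gas phase. For the whole step we note a reaction energy of -32.7 kcal/mol in electronic energy between the separate, relaxed molecules of the two sides at B3LYP-D3(BJ)/def2-SVP in the gas phase.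

Let us change the basis set alone and write down a barrier that comes to 19.9 kcal/mol in electronic energy above the separated molecules at B3LYP-D3(BJ)/def2-TZVP//B3LYP-D3(BJ)/def2-SVP in the gas phase. Beside it stands a reaction energy of -25.7 kcal/mol in electronic energy between the separate, relaxed molecules of the two sides at B3LYP-D3(BJ)/def2-TZVP//B3LYP-D3(BJ)/def2-SVP in the gas phase. Going from B3LYP-D3(BJ)/def2-SVP to B3LYP-D3(BJ)/def2-TZVP//B3LYP-D3(BJ)/def2-SVP, in electronic energy in the gas phase, raises the barrier, counted from the separated molecules, by 4.9 kcal/mol.

Next on the board is a barrier that comes to 26.8 kcal/mol in electronic energy above the separated molecules at B3LYP/6-31G(d)//B3LYP-D3(BJ)/def2-SVP in the gas phase. The step as a whole comes to a reaction energy of -25.4 kcal/mol in electronic energy between the separate, relaxed molecules of the two sides at B3LYP/6-31G(d)//B3LYP-D3(BJ)/def2-SVP in the gas phase. Going from B3LYP-D3(BJ)/def2-SVP to B3LYP/6-31G(d)//B3LYP-D3(BJ)/def2-SVP, in electronic energy in the gas phase, raises the barrier, counted from the separated molecules, by 11.8 kcal/mol.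

A different functional with a different basis set brings us a barrier that comes to 20.3 kcal/mol in electronic energy above the separated molecules at M06-2X/6-311+G(d,p)//B3LYP-D3(BJ)/def2-SVP in the gas phase. Alongside it we write a reaction energy of -33.7 kcal/mol in electronic energy between the separate, relaxed molecules of the two sides at M06-2X/6-311+G(d,p)//B3LYP-D3(BJ)/def2-SVP in the gas phase. Going from B3LYP-D3(BJ)/def2-SVP to M06-2X/6-311+G(d,p)//B3LYP-D3(BJ)/def2-SVP, in electronic energy in the gas phase, raises the barrier, counted from the separated molecules, by 5.3 kcal/mol.

The final pair of names on our board begins with a barrier that comes to 23.2 kcal/mol in electronic energy above the separated molecules at ωB97X-D/def2-TZVP//B3LYP-D3(BJ)/def2-SVP in the gas phase. With it comes a reaction energy of -31.8 kcal/mol in electronic energy between the separate, relaxed molecules of the two sides at ωB97X-D/def2-TZVP//B3LYP-D3(BJ)/def2-SVP in the gas phase. Going from B3LYP-D3(BJ)/def2-SVP to ωB97X-D/def2-TZVP//B3LYP-D3(BJ)/def2-SVP, in electronic energy in the gas phase, raises the barrier, counted from the separated molecules, by 8.2 kcal/mol.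

The other name of the pair offers a barrier that comes to 22.2 kcal/mol in electronic energy above the separated molecules at ωB97M-V/def2-TZVP//B3LYP-D3(BJ)/def2-SVP in the gas phase. For the whole step we note a reaction energy of -32.7 kcal/mol in electronic energy between the separate, relaxed molecules of the two sides at ωB97M-V/def2-TZVP//B3LYP-D3(BJ)/def2-SVP in the gas phase. Going from B3LYP-D3(BJ)/def2-SVP to ωB97M-V/def2-TZVP//B3LYP-D3(BJ)/def2-SVP, in electronic energy in the gas phase, raises the barrier, counted from the separated molecules, by 7.2 kcal/mol.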